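Before trusting any account of this rearrangement, I want to know what stands at the reactant end, where every bond is still as drawn. The reactant is `C[C:3]1([C-:7]=[NH2+:9])C(=O)N[NH:4]1`. It holds a ring of four atoms. C3 is one of them and carries a methyl group, a ring carbonyl carbon, the ring nitrogen N4 and, outside the ring, the carbon C7. C7 is drawn with a negative formal charge and a double bond to N9, which is drawn with a positive one. The product is `C[c:3]1c(=O)[nH][nH:4][c:7]1[NH2:9]`, a ring of five atoms in which C7 stands between C3 and N4 and N9 is an amino group.

What has to happen can be read from the two drawings. N4-C3 breaks. N4-C7 forms. N4 therefore moves from one carbon to its neighbour, and C3, C7 and N4 are the three atoms of the reacting ring at the transition state. The four-membered ring takes in C7 in this way.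

The drawings leave several things open. Where do the atoms stand when the bonds start to change, and what is the energy there? Where on the path does the transition state lie? How high is it? Do the two bonds to N4 change together or one after the other?

Two conventions are needed before any number is of use. For the energies, barriers are counted from the minimum at the reactant end of the path; unless something else is named they are given in electronic energy, in the gas phase, at B3LYP-D3(BJ)/def2-SVP. For the bonds, bond orders are Wiberg bond orders in the IAO basis and charges are IAO charges.

The start of the stretch comes under scrutiny now, and the things to look at are the distance from N4 to each of its two carbon partners. The calculation gives the following: 1% into the stretch of the path in which the bonds change, the electronic energy at B3LYP-D3(BJ)/def2-SVP in the gas phase stands at 16.4 kcal/mol above the minimum at the reactant end of the path; N4-C7 is 2.29 Å long (bond order 0.10), N4-C3 is 1.58 Å long (0.90).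

Next I ask for the place of the saddle point. According to the calculation, the transition state lies at 34% of the stretch of the path in which the bonds change. Its height is the next thing to know, and the calculation gives a barrier of 34.6 kcal/mol in electronic energy above the minimum at the reactant end of the path at B3LYP-D3(BJ)/def2-SVP in the gas phase. A sceptic asks for a second opinion on the same geometry, and there the calculation gives a barrier of 39.9 kcal/mol in electronic energy above the minimum at the reactant end of the path at ωB97M-V/def2-TZVP//B3LYP-D3(BJ)/def2-SVP in the gas phase.

Then the sequence. Which of the two bonds to N4 moves, and when? The calculation finds that along the path N4-C3 changes before N4-C7.

What remains is the product end, where the same two distances from N4 and the energy are to be checked once again. By the calculation, 100% into the stretch of the path in which the bonds change, the electronic energy at B3LYP-D3(BJ)/def2-SVP in the gas phase stands at -26.8 kcal/mol above the minimum at the reactant end of the path; N4-C7 is 1.52 Å long (bond order 1.03), N4-C3 is 2.25 Å long (0.08).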